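The forecaster could see the drawn structures, the list of bonds that change, and the method to be used. It could see no energy, no length and no bond order from the calculation.

What do the structures say? The reactant `[H]/N=[C:6]1\[O:4][CH2:7][CH2:2]1` is a ring of four atoms, O4, C6, C2 and C7, with an imino group standing on C6 outside the ring. The products are `[CH2:7]=[CH2:2]` and `N=[C:6]=[O:4]`. C6-C2 breaks and C7-O4 breaks. C2-C7 rises to a double bond, and C6-O4 rises to a double bond as well. The two broken bonds lie opposite each other in the ring, so the ring splits into two pieces of two ring atoms each.

How would the two breaking bonds stand at the saddle point? The forecaster reasoned that an evenly timed four-centre splitting is electronically disfavoured, so that the two bonds should stretch unequally. It reasoned that the lone pairs of O4 could support positive charge growing on C6 and that the imino nitrogen could take up negative charge. The forecaster concluded that C7-O4 should be stretched further than C6-C2.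

How high would the barrier be? The forecaster argued that two sigma bonds must be given up at once, and that the opening of the small ring and the emerging pi bonds would repay only part of that. It thought that the imino group would be a somewhat weaker pi acceptor than a carbonyl group, and it chose its value for the barrier with that in mind.

Where on the path would the saddle point lie? The forecaster pictured both bonds as stretched beyond their resting lengths yet still short of severed, and it expected a transition state about midway.

Now the calculation, beginning with geometry. The reacting atoms form a ring of four atoms at the saddle point, which carries a single imaginary frequency of 975i cm-1. The optimised starting structure has C6-C2 at 1.52 Å at the reactant end of the path and C7-O4 at 1.46 Å.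

The carbon-carbon bond is taken up next. The saddle point shows C6-C2 at 1.84 Å at the transition state. The forecast of 1.95 Å for C6-C2 was 0.11 Å too long, which counts as a hit.

Then the carbon-oxygen bond. The same structure has C7-O4 at 2.12 Å. On this distance, the forecast of 2.10 Å for C7-O4 was 0.02 Å too short, which counts as a hit.

How high is the climb? A convention is needed for that: the level is ωB97M-V/def2-TZVP//B3LYP-D3(BJ)/def2-SVP in the gas phase and the energies are given in electronic energy, unless something else is named; a barrier is counted from the minimum at the reactant end of the path. The computed path leads over a barrier of 56.2 kcal/mol in electronic energy above the minimum at the reactant end of the path at ωB97M-V/def2-TZVP//B3LYP-D3(BJ)/def2-SVP in the gas phase. The blind forecast of 40.0 kcal/mol for the barrier in electronic energy above the minimum at the reactant end of the path at ωB97M-V/def2-TZVP//B3LYP-D3(BJ)/def2-SVP in the gas phase was 16.2 kcal/mol too low.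

How far have the bonds come at the top? For what comes next, by bond order is meant the Wiberg bond order in the IAO basis, by charge the IAO charge, at B3LYP-D3(BJ)/def2-SVP. At the saddle point the calculation finds a C6-C2 bond order of 0.51 at the transition state and a C7-O4 bond order of 0.23. In terms of progress, C6-C2 has made 48% of its change in bond order, and C7-O4 has made 75% of its change in bond order. On average the two breaking bonds stand at 61% of their change in bond order. The other two ring bonds show a C2-C7 bond order of 1.32 and a C6-O4 bond order of 1.44.

That leaves the place of the saddle point on the path. The blind forecast that the transition state would be central does not hold: the saddle point is late.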